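The forecaster saw only the drawn structures, the bonds that change, and the setting in which the barrier was asked for; it saw no energy, no length and no bond order. The step is `C[CH-:3][NH+:6]=[CH2:8].O=[C:4](O)[CH3:1]>>C[CH:3]([C:4](=O)O)[NH:6][CH2:8][CH3:1]`. As to names, partner A is `[CH2:8]=[NH+:6][CH-:3]C`, which bears C3, N6 and C8, and partner B is `[CH3:1][C:4](=O)O`, which bears C1 and C4. Read off the drawing, C3 carries the formal negative charge and N6 the formal positive one, and C4 is the carboxyl carbon that bears the methyl carbon C1. Two new bonds are drawn, C3-C4 forms and C8-C1 forms, while C1-C4 breaks. The atoms C3, N6, C8, C1 and C4 make up a ring of five at the transition state.

The forecaster reasoned that the hard part would be the cleavage of a carbon-carbon single bond. It thought that the carboxyl carbon would be a poor leaving group for the methyl carbon. The methyl group was expected to pass through a five-coordinate arrangement between its old and its new carbon neighbour. The forecaster argued that such a transfer would be costly in itself. It reasoned further that the link through N6 would keep the array from a linear approach at C1. The charge separation in the ylide was expected to help somewhat, but the forecaster judged that this could not make up for the cleavage. A barrier above that of ordinary additions was therefore expected. For the geometry, the forecaster pictured the methyl carbon roughly midway, and it expected the leaving contact to be somewhat the shorter of the two partial bonds. The forecaster assumed that the collapse of a charged species into a neutral amino acid would release much energy, so it expected a transition state that would not be late. It concluded that making and breaking should be comparably advanced and that the transition state would be central.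

The question of height comes first in the calculation, and for it a convention is needed: energies are given in electronic energy at ωB97M-V/def2-TZVP//B3LYP-D3(BJ)/def2-SVP in the gas phase, unless something else is named, and a barrier is counted from the separated molecules. With the geometry level alone the calculation gives a 36.1 kcal/mol barrier in electronic energy above the separated molecules at B3LYP-D3(BJ)/def2-SVP in the gas phase. With the refined energy the calculation gives a 36.2 kcal/mol barrier in electronic energy above the separated molecules at ωB97M-V/def2-TZVP//B3LYP-D3(BJ)/def2-SVP in the gas phase. On the barrier: the blind forecast of 60.0 kcal/mol for the barrier in electronic energy above the separated molecules at ωB97M-V/def2-TZVP//B3LYP-D3(BJ)/def2-SVP in the gas phase lies 23.8 kcal/mol over the calculated value.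

The geometry of the migrating methyl group is the next question. For the new contact of the methyl carbon the calculation gives C8-C1 measuring 2.50 Å at the transition state. On this length: the forecast of 2.25 Å for C8-C1 is 0.25 Å shorter than the calculated value. For the bond that the methyl carbon leaves, the calculation gives C1-C4 measuring 1.98 Å. On this length: the forecast of 2.15 Å for C1-C4 is 0.17 Å longer than the calculated value. The third changing bond appears as C3-C4 measuring 1.60 Å.

How far each bond has come is read from bond orders, for which charges are IAO charges and bond orders are Wiberg bond orders in the IAO basis, at B3LYP-D3(BJ)/def2-SVP. By this count C3-C4 has made 89% of its change in bond order at the transition state, and C8-C1 has made 27% of its change in bond order. For the bond that is given up, C1-C4 has made 47% of its change in bond order. Over the set, the three forming and breaking bonds have made 54% of their change in bond order on average. On the position of the transition state: the blind forecast that the transition state would be central holds: the transition state is central.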